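`[CH2:1]=[CH:9][CH:3]=[CH2:4].FC[CH:6]=[O:8]`

Let us put the one change on the board: the hydrogen on C4 of the diene is replaced by an ethyl group. The hydrogen member is drawn as `[CH2:1]=[CH:9][CH:3]=[CH2:4].FC[CH:6]=[O:8]>>FC[C@@H:6]1[CH2:1][CH:9]=[CH:3][CH2:4][O:8]1`, and the ethyl member as `CC/[CH:4]=[CH:3]/[CH:9]=[CH2:1].FC[CH:6]=[O:8]>>CC[C@@H:4]1[CH:3]=[CH:9][CH2:1][C@@H:6](CF)[O:8]1`. The partner in both is `[O:8]=[CH:6]CF`, with its fluoromethyl group on C6.

We read the bonds off these drawings. C1-C6 forms, and C4-O8 forms. C9-C3 rises to a double bond, while C1-C9, C3-C4 and C6-O8 each drop to a single bond. The new ring holds six atoms: C1, C9, C3, C4, O8 and C6.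

Now we place the change. The ethyl group stands on C4, an atom that gains a bond, and the other new bond lies at the far end of the diene, on C1. Here we have our questions. How high is the barrier in each member? How far has the bond at the substituted carbon come at the transition state, and how far the bond at the other end? How evenly do the two change? Where does each reaction end?

Let us write up our terms: the setting, unless another is named: electronic energy, ωB97M-V/def2-TZVP//B3LYP-D3(BJ)/def2-SVP, the gas phase, with a barrier measured from the separated molecules. Turning to the barrier, the calculation tells us that from the hydrogen member to the ethyl member the barrier in electronic energy above the separated molecules at ωB97M-V/def2-TZVP//B3LYP-D3(BJ)/def2-SVP in the gas phase goes down by 3.3 kcal/mol, from 24.0 kcal/mol to 20.7 kcal/mol.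

Next we look at each transition state. In each member the reacting atoms form a ring of six atoms, and the arrangement is exo. We need one definition here: by bond order is meant the Wiberg bond order in the IAO basis, at B3LYP-D3(BJ)/def2-SVP. We begin with C4-O8, the new bond on the carbon that carries the change, and then we turn to C1-C6. For these two bonds, the two members are about the same in the mean share of their change in bond order that the two forming bonds have made, the share of its change in bond order that C1-C6 has made and the share of its change in bond order that C4-O8 has made, all at the transition state.

How evenly do the two bonds change in each member? In the calculation, the synchronicity at the transition state of the ethyl member, 0.79, is smaller than that at the transition state of the hydrogen member, 0.86.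

Now we go to the end of the step, where the products are `FC[C@@H:6]1[CH2:1][CH:9]=[CH:3][CH2:4][O:8]1` and `CC[C@@H:4]1[CH:3]=[CH:9][CH2:1][C@@H:6](CF)[O:8]1`. Each holds one ring oxygen and the new double bond C9-C3, and in the second the ethyl group stands on C4, right beside O8. For these two products, the calculation has it that the reaction energy in electronic energy between the separate, relaxed molecules of the two sides at ωB97M-V/def2-TZVP//B3LYP-D3(BJ)/def2-SVP in the gas phase for the hydrogen member, -29.8 kcal/mol, and that for the ethyl member, -30.0 kcal/mol, are about the same.

We close with the barriers at the level of the geometries, where the barrier in electronic energy above the separated molecules at B3LYP-D3(BJ)/def2-SVP in the gas phase for the hydrogen member, 18.1 kcal/mol, is higher than that for the ethyl member, 15.0 kcal/mol.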